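Which bonds have to be made and broken in `COc1ccc([Se@@:7]([CH2:8][CH3:1])=[O:9])cc1>>[CH2:1]=[CH2:8].COc1ccc([Se:7][OH:9])cc1`?

As drawn, from left to right, this step is a selenoxide syn elimination.

Take the bonds by name. H1-O9 is the new bond: H1 passes from C1 to O9, so H1-C1 breaks. C8-Se7 breaks as well, and the two-carbon chain leaves selenium. C1-C8 rises to a double bond.

In the reactant, Se7 has three partners: O9, drawn with a double bond, C8 of the ethyl group, and a carbon of a benzene ring. That ring bears a methoxy group para to Se7. C8 is the methylene carbon bound to Se7, and C1 is the methyl carbon bound to C8, with H1 as one of its three hydrogens. The drawing gives Se7 a defined stereo configuration.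

Two molecules stand on the product side. C1 and C8 make up ethene, with two hydrogens on each carbon. The other is a selenenic acid: Se7 is bound to the ring and to O9, the bond to O9 is drawn single, and O9 carries the former H1 as a hydroxyl group. Se7 has no stereo mark there.

A solvent model enters by single points alone, on the geometries optimised in the gas phase; each barrier stands above the reactant at its lowest located minimum; all barriers rest on electronic energies from B3LYP-D3(BJ)/def2-SVP.

For this step a barrier of 19.4 kcal/mol in the gas phase stands beside one of 22.3 kcal/mol in a conductor-like polarizable continuum model of acetonitrile, a shift of +2.9 kcal/mol with the change of medium.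

Among the steps counted for the class, 134 in all, this change of medium moves the barrier by +2.1 kcal/mol in the median; +0.8 kcal/mol to +3.0 kcal/mol covers eight of ten steps; this step, itself counted, lies within that span.

If a further step of this class is in question, add 2.1 kcal/mol to the value in the gas phase, and the result estimates that step's barrier in the conductor-like model of acetonitrile; that estimate has a margin of 1.3 kcal/mol, the span's greatest distance from the median; the margin takes up the spread of the shift: how near a continuum model comes to a real solvent is another matter; with 1.3 kcal/mol of margin on 2.1 kcal/mol, eight cases of ten share the sign of the shift, while its size runs from +0.8 kcal/mol to +3.0 kcal/mol.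

On the present step 19.4 kcal/mol plus 2.1 kcal/mol comes out at 21.5 kcal/mol, beside 22.3 kcal/mol computed in the conductor-like model of acetonitrile, so that 0.8 kcal/mol lies between the two, inside the margin; with nothing added the gap would be 2.9 kcal/mol. This step's gas-phase barrier is better taken from ωB97M-V/def2-TZVP, which on the same geometries gives 27.2 kcal/mol.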